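`COC(=O)[C:7](C(C)=O)=[N+:4]=[N-:6].C1COC([C:1]#[CH:8])O1`

Two bonds have to be made in this step, C7-C1 and N6-C8, and none has to be broken outright: `COC(=O)[C:7](C(C)=O)=[N+:4]=[N-:6].C1COC([C:1]#[CH:8])O1>>COC(=O)[C@:7]1(C(C)=O)[N:4]=[N:6][CH:8]=[C:1]1C1OCCO1`. The other drawn changes are changes of bond type. C7-N4, a double bond in the diazo compound `COC(=O)[C:7](=[N+:4]=[N-:6])C(C)=O`, drops to a single bond, and C1-C8, the triple bond of the alkyne `[CH:8]#[C:1]C1OCCO1`, becomes a double bond. C7 carries two carbonyl groups, the methyl ester and the acetyl group, and is bonded to N4, which bears a positive formal charge; N6, at the end of the chain, bears a negative one. The alkyne has a hydrogen on C8, while C1 bears a five-membered ring with two oxygen atoms. The drawing pairs the ends: C7 is joined to C1, the carbon with the ring, and N6 is joined to C8, the carbon with the hydrogen. A ring of five atoms, C7, N4, N6, C8 and C1, closes, and the drawn product `COC(=O)[C@:7]1(C(C)=O)[N:4]=[N:6][CH:8]=[C:1]1C1OCCO1` carries no formal charges. In it, C7 holds four single bonds, to the two carbonyl carbons, to N4 and to C1, and is a stereocentre. N4 and N6 are joined by a double bond, as are C8 and C1.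

As drawn, from left to right, this step is a 1,3-dipolar cycloaddition of a diazo compound to an alkyne.

Energies are given in electronic energy at B3LYP-D3(BJ)/def2-SVP in the gas phase and a barrier is counted from the complex of the two partners, unless something else is named. Charges are IAO charges and bond orders are Wiberg bond orders in the IAO basis. The path runs in one stage. The pair to watch along the path is C7-C1 and N6-C8. At 3% of the stretch of the path in which the bonds change, the electronic energy at B3LYP-D3(BJ)/def2-SVP in the gas phase is 12.4 kcal/mol above the complex of the two partners, with C7-C1 at 2.59 Å (bond order 0.06), N6-C8 at 2.50 Å (0.07).

Where on the way does the transition state lie, and where do C7, C1, N6 and C8 stand there? The transition state is reached at 37% of the stretch of the path in which the bonds change. At 37% of the stretch of the path in which the bonds change, the electronic energy at B3LYP-D3(BJ)/def2-SVP in the gas phase is 21.4 kcal/mol above the complex of the two partners, with C7-C1 at 2.25 Å (bond order 0.29), N6-C8 at 2.14 Å (0.34). This saddle point gives a barrier of 21.4 kcal/mol at B3LYP-D3(BJ)/def2-SVP in the gas phase, in electronic energy, above the complex of the two partners. Beside it stands a barrier of 25.3 kcal/mol at ωB97M-V/def2-TZVP//B3LYP-D3(BJ)/def2-SVP in the gas phase, in electronic energy, above the complex of the two partners.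

How far have the bond changes come at this saddle point? Judged by how far the bond changes have come at the transition state, 30% on average (under 40% early, over 60% late), the transition state is early; the per cent of the stretch says where it lies on the way, which is another measure. Which of the two new bonds, C7-C1 or N6-C8, has come further there? At the transition state, N6-C8 and C7-C1 are about equally far along. Do they change together or one after the other over the whole stretch? Along the path N6-C8 and C7-C1 change together. At which point does each of them reach the middle of its change? C7-C1 reaches half of its change at 53% of the stretch of the path in which the bonds change, and N6-C8 reaches half of its change at 52% of that stretch.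

The path goes on beyond the point at 37% of the stretch of the path in which the bonds change: the energy there is still 60.7 kcal/mol above the minimum at the product end of the path. The step has a -39.3 kcal/mol reaction energy at B3LYP-D3(BJ)/def2-SVP in the gas phase, in electronic energy, between the minima at the two ends of the path.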